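`N#Cc1ccc([N:2]=[N+:6]=[N-:5])cc1.COC(=O)C[C:9]#[CH:4]`

Two bonds have to be made here, N2-C9 and N5-C4, in this drawn step: `N#Cc1ccc([N:2]=[N+:6]=[N-:5])cc1.COC(=O)C[C:9]#[CH:4]>>COC(=O)C[c:9]1[n:2](-c2ccc(C#N)cc2)[n:6][n:5][cH:4]1`. Nothing has to break outright. I commit to the atoms one at a time. N2 carries the aryl ring with the cyano group at its far end. N6 is the middle nitrogen of the azide, with the formal plus charge. N5 is the terminal nitrogen, with the formal minus charge. On the other partner, C4 carries the hydrogen of the alkyne. C9 carries the methylene group that leads to the ester. So the aryl-bearing nitrogen ends up bonded to the carbon with the methylene group, and the terminal nitrogen ends up bonded to the carbon with the hydrogen. Three nitrogens and two carbons close up, so the product holds a new five-membered ring. C9-C4 is drawn as a triple bond on the left and as a ring bond on the right. The step drawn here, read from left to right, is a 1,3-dipolar cycloaddition of an azide to an alkyne.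

Three things are open. How high does the saddle point stand? How far does that number move when I keep the geometries and change the level? Where does the step end?

I fix my convention now: what follows is electronic energy at ωB97M-V/def2-TZVP on geometries from B3LYP-D3(BJ)/def2-SVP in the gas phase, with each barrier counted from the separated molecules, wherever nothing else is named. For this saddle point the calculation gives a 16.8 kcal/mol barrier above the separated molecules, in electronic energy at ωB97M-V/def2-TZVP//B3LYP-D3(BJ)/def2-SVP in the gas phase.

Next I hold the structures still and vary the level alone. One set of structures, the saddle point and the minima on both sides as optimised at B3LYP-D3(BJ)/def2-SVP, gives a barrier in electronic energy above the separated molecules in the gas phase of 10.0 kcal/mol at B3LYP-D3(BJ)/def2-SVP, 14.3 kcal/mol at B3LYP-D3(BJ)/def2-TZVP, 14.2 kcal/mol at PBE0-D3(BJ)/def2-TZVP and 16.8 kcal/mol at ωB97M-V/def2-TZVP.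

Now I take the geometry's own level as my reference. Set against B3LYP-D3(BJ)/def2-SVP, B3LYP-D3(BJ)/def2-TZVP//B3LYP-D3(BJ)/def2-SVP raises the barrier, counted from the separated molecules, by 4.3 kcal/mol; both barriers are in electronic energy in the gas phase. I repeat that comparison for one more level. Set against B3LYP-D3(BJ)/def2-SVP, PBE0-D3(BJ)/def2-TZVP//B3LYP-D3(BJ)/def2-SVP raises the barrier, counted from the separated molecules, by 4.2 kcal/mol; both barriers are in electronic energy in the gas phase.

That leaves the third question, the far end of the path. The step shows a -61.7 kcal/mol reaction energy between the minima at the two ends of the path, in electronic energy at B3LYP-D3(BJ)/def2-SVP in the gas phase. The step also shows a -63.7 kcal/mol reaction energy between the minima at the two ends of the path, in electronic energy at ωB97M-V/def2-TZVP//B3LYP-D3(BJ)/def2-SVP in the gas phase.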